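The groups on the metal come first, and the step reads like this: `[Rh+2:7]<-1<-2<-3<-4(<-[n:4]5c([NH:3]c6cc(ccc6)C)cccc5-c5ccnc[cH:6]5)([O:5]C(=[O:1])C)<-[cH]5[cH-]1[cH]2[cH]4[cH]35>>[Rh+2:7]<-1<-2<-3<-4<-5(<-[O:5]=C(C)[OH:1])([c:6]6cnccc6-c6[n:4]5c([NH:3]c5cc(C)ccc5)ccc6)<-[cH]5[cH]1[cH-]4[cH]3[cH]25`

At the start Rh7 holds cyclopentadienyl and acetate. A neural network potential named OrbMol v2 yielded the structures and energies. Pyridine nitrogen N4 also sits on Rh7. That pyridine ring carries two groups on its flanks: an amine nitrogen with hydrogen H3 and a methylphenyl ring, and a second pyridine ring, which holds C6 and its hydrogen H6. The step is a carbon-hydrogen cleavage at rhodium in which a bound carboxylate takes the hydrogen. As drawn, Rh7-C6 and H6-O1 form, and C6-H6 breaks. The acetate stays on the metal through O5, and its free oxygen O1 is the one that reaches for H6. At the end a new ring runs through Rh7, C6, the two linking carbons and N4, and acetic acid sits on Rh7 through O5.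

The drawing leaves some things open. Where is C6 before the hydrogen moves? How far along is the transfer at the saddle? Does H3 stay in touch with O5 throughout? What does the crossing cost, and where does the path end up?

The drawing omits it, but at the start C6 is in contact with Rh7. Rh7-C6 runs from 2.44 Å in the reactant form to 2.17 Å in the transition state and to 2.02 Å in the product form. Now the moving hydrogen. C6-H6 is 1.08 Å in the reactant form and 1.29 Å in the transition structure. H6-O1 runs from 1.37 Å at the transition state to 0.98 Å in the product form. The angle C6-H6-O1 measures 168° at the saddle point. Next, the oxygen on the metal. At the transition state Rh7-O5 comes to 2.08 Å; it is 2.04 Å in the reactant form and 2.15 Å in the product form. At the saddle point the angle O5-Rh7-C6 comes to 101°. The angle N4-Rh7-C6 is 78° at the transition state and 79° in the product form. As for the amine, the contact H3···O5 measures 2.1 Å in the transition state, against 2.0 Å in the reactant form and 2.4 Å in the product form.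

On to the energies. The start is the form with one arm of the carboxylate free, and the cost of reaching it from the chelate is left out. OrbMol v2 approximates ωB97M-V/def2-TZVPD; a small network trained at that level on similar steps corrected its electronic energies. The whole is a singly charged cation, treated without a counterion. The zero is the first minimum, in gas-phase electronic energy. The path passes through a saddle point 8.4 kcal/mol above the start. One starting conformer lies behind the barrier. The second minimum sits 8.9 kcal/mol below the first. The profile also gives 17.3 kcal/mol for the reverse step. Zero-point energy is left out of the electronic energies, while a hydrogen moves in this step.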